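Start from the drawing and the groups at the reacting atoms: `Clc1ccc(/[CH:4]=[S+:8]/[O-:2])cc1.C[C:9]#[C:7]C(F)(F)F>>C[C:9]1=[C:7](C(F)(F)F)[C@@H:4](c2ccc(Cl)cc2)[S:8][O:2]1`. The step drawn here, read from left to right, is a 1,3-dipolar cycloaddition of a sulfine (a thiocarbonyl oxide) to an alkyne.

The sulfine `[O-:2]/[S+:8]=[CH:4]/c1ccc(Cl)cc1` brings a three-atom unit: C4, S8 and O2. C4 carries one hydrogen and a phenyl ring with chlorine para to the point of attachment, and it is double-bonded to S8. S8 has a formal positive charge and a single bond to O2, and O2 has a formal negative charge. The charges therefore sit on neighbouring atoms, and the carbon end of the unit has none.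

The alkyne `C[C:9]#[C:7]C(F)(F)F` is internal, with no hydrogen on either triple-bonded carbon. C9 carries a methyl group and C7 carries a trifluoromethyl group. The two alkyne carbons are different, so the labels matter here: C4 pairs with C7, and O2 pairs with C9.

Two bonds form. C4-C7 joins the sulfine carbon to the carbon with the trifluoromethyl group, and O2-C9 joins the oxygen to the carbon with the methyl group. C4-S8 drops to a single bond. C7-C9, a triple bond in the alkyne, is a double bond in the product. O2-S8 is drawn as a single bond on both sides.

What is new in `C[C:9]1=[C:7](C(F)(F)F)[C@@H:4](c2ccc(Cl)cc2)[S:8][O:2]1` is a five-membered ring of C4, C7, C9, O2 and S8, with sulfur and oxygen bonded to each other inside it. C4 now bears hydrogen, the chlorophenyl ring, S8 and C7, and it is a stereocentre, drawn with one configuration. C9 now bears O2 beside its methyl group. Neither S8 nor O2 carries a formal charge.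

In this class two molecules meet at the saddle point; level, geometries and harmonic frequencies: B3LYP-D3(BJ)/def2-SVP, gas phase; both barriers count from the separated molecules. The energy that vibrations keep at absolute zero, the zero-point energy, differs between starting point and saddle point: that difference is added. This reaction's barrier: 4.8 kcal/mol in electronic energy, 5.8 kcal/mol with zero-point energy; the correction is +1.0 kcal/mol. Over 615 counted reactions of the class: a median of +1.0 kcal/mol, +0.7 kcal/mol to +1.3 kcal/mol for four in five. Among these reactions a correction of +1.0 kcal/mol brought the electronic barrier to the one with zero-point energy, within a margin of 0.3 kcal/mol, in at least four cases in five. For this reaction the sum is 5.8 kcal/mol, the computed barrier 5.8 kcal/mol: a gap of 0.0 kcal/mol, inside the margin. Oxidised sulfur needs a larger basis than def2-SVP. With the geometries unchanged, a better level, ωB97M-V/def2-TZVP, gives this step an electronic barrier of 14.4 kcal/mol.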